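`CC(C)/[CH:9]=[S+:5]/[O-:1].Clc1cccc([C:7]#[CH:2])c1`

Two bonds have to be made, C9-C7 and O1-C2, and I read them off the step as drawn: `CC(C)/[CH:9]=[S+:5]/[O-:1].Clc1cccc([C:7]#[CH:2])c1>>CC(C)[C@@H:9]1[S:5][O:1][CH:2]=[C:7]1c1cccc(Cl)c1`. Nothing has to break outright. C9-S5 drops to a single bond. C7-C2 is drawn triple on the left and double on the right. As drawn, from left to right, this step is a 1,3-dipolar cycloaddition of a sulfine (a thiocarbonyl oxide) to an alkyne.

Now the atoms. C9 carries the isopropyl group and one hydrogen. S5 bears the formal plus charge, O1 the formal minus charge. C7 carries the chlorophenyl ring. C2 is the terminal carbon. In the product, C9, S5, O1, C2 and C7 make a five-membered ring. At the saddle point the reacting atoms form a ring of five atoms.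

I fix the geometries next. The saddle point and the minima on both sides were optimised at B3LYP-D3(BJ)/def2-SVP. Every other level I use is a single point on those geometries. How high is the barrier at the geometry's own level? What does the reaction energy come to? What does each other level give, and how far does it shift the barrier? I take these in turn.

Energies are given in electronic energy at B3LYP-D3(BJ)/def2-SVP in the gas phase, unless something else is named, and a barrier is counted from the separated molecules. The calculation gives a 9.3 kcal/mol barrier in electronic energy above the separated molecules at B3LYP-D3(BJ)/def2-SVP in the gas phase. For the whole step it finds a reaction energy in electronic energy between the separate, relaxed molecules of the two sides at B3LYP-D3(BJ)/def2-SVP in the gas phase that comes to -66.4 kcal/mol.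

Next I remove the dispersion term and keep the basis set. This single point carries a 19.7 kcal/mol barrier in electronic energy above the separated molecules at B3LYP/def2-SVP//B3LYP-D3(BJ)/def2-SVP in the gas phase. At B3LYP-D3(BJ)/def2-SVP, in electronic energy, the D3(BJ) dispersion term lowers the barrier, counted from the separated molecules, by 10.5 kcal/mol. The same single point yields a reaction energy in electronic energy between the separate, relaxed molecules of the two sides at B3LYP/def2-SVP//B3LYP-D3(BJ)/def2-SVP in the gas phase that comes to -56.2 kcal/mol.

Now I restore the dispersion term and change the basis set. Here I get an 18.1 kcal/mol barrier in electronic energy above the separated molecules at B3LYP-D3(BJ)/def2-TZVP//B3LYP-D3(BJ)/def2-SVP in the gas phase. In electronic energy in the gas phase, the change from B3LYP-D3(BJ)/def2-SVP to B3LYP-D3(BJ)/def2-TZVP//B3LYP-D3(BJ)/def2-SVP raises the barrier, counted from the separated molecules, by 8.9 kcal/mol. For the two sides I have a reaction energy in electronic energy between the separate, relaxed molecules of the two sides at B3LYP-D3(BJ)/def2-TZVP//B3LYP-D3(BJ)/def2-SVP in the gas phase that comes to -46.5 kcal/mol.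

The final single point uses another functional and another basis set. It returns a 13.3 kcal/mol barrier in electronic energy above the separated molecules at M06-2X/6-31G(d)//B3LYP-D3(BJ)/def2-SVP in the gas phase. In electronic energy in the gas phase, the change from B3LYP-D3(BJ)/def2-SVP to M06-2X/6-31G(d)//B3LYP-D3(BJ)/def2-SVP raises the barrier, counted from the separated molecules, by 4.1 kcal/mol. The step then carries a reaction energy in electronic energy between the separate, relaxed molecules of the two sides at M06-2X/6-31G(d)//B3LYP-D3(BJ)/def2-SVP in the gas phase that comes to -69.3 kcal/mol.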